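The question is how high the barrier is on each of the two paths by which `[CH2-][N+]#CC` can add across `C=C(C)C1CC1`, and whether the calculation separates them.

In `C[C:6]#[N+:9][CH2-:5]` the methylene end C5 carries a formal negative charge and is bonded to N9, which carries a formal positive charge. N9 is triply bonded to C6, and C6 bears a methyl group. In `C[C:1](C1CC1)=[CH2:7]` the double bond joins C1 to C7. C1 bears a methyl group and a cyclopropyl group, and C7 is an unsubstituted terminal methylene. Each molecule thus offers one carbon that bears groups and one methylene carbon, and two pairings are open.

The first pairing is the substituted carbon at unsubstituted carbon path: `C[C:6]#[N+:9][CH2-:5].C[C:1](C1CC1)=[CH2:7]>>C[C:6]1=[N:9][CH2:5][C@@:1](C)(C2CC2)[CH2:7]1`. Two bonds form, C6-C7 and C5-C1, while C7-C1 drops to a single bond and C6-N9 drops to a double bond. The second pairing is the substituted carbon at substituted carbon path: `C[C:6]#[N+:9][CH2-:5].C[C:1](C1CC1)=[CH2:7]>>C[C:6]1=[N:9][CH2:5][CH2:7][C@:1]1(C)C1CC1`. Here too two bonds form, C6-C1 and C5-C7, while C1-C7 drops to a single bond and C6-N9 drops to a double bond. Both products are five-membered rings holding one nitrogen. In `CC1=NC[C@@](C)(C2CC2)C1` the carbon with the methyl and cyclopropyl groups is bonded to the ring methylene next to nitrogen. In `CC1=NCC[C@]1(C)C1CC1` it is bonded directly to the carbon of the carbon-nitrogen double bond.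

From these structures the forecaster reasoned that C5 would be the electron-rich end of the dipole and that C6 would be the end accepting electrons, probably mistakenly, since the nucleophilic end of a simple nitrile ylide is usually the nitrile carbon, here C6. It reasoned that the methyl and cyclopropyl groups would push electron density toward C7. The forecaster thought that positive charge developing on bond formation would be best carried by C1. On the first path C6 would therefore meet the more nucleophilic alkene carbon, and the small C5 would approach the substituted C1. On the second path two substituted carbons would meet, and the supposedly electron-accepting C6 would pair with the less electron-rich alkene carbon. The forecaster expected that the substituted carbon at unsubstituted carbon path would have the clearly lower barrier.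

Now the energies. What follows is electronic energy at ωB97M-V/def2-TZVP on geometries from B3LYP-D3(BJ)/def2-SVP in the gas phase wherever nothing else is named, with each barrier counted from the separated molecules. The blind forecast that the substituted carbon at unsubstituted carbon path would have the lower barrier does not hold: the barrier in electronic energy above the separated molecules at ωB97M-V/def2-TZVP//B3LYP-D3(BJ)/def2-SVP in the gas phase on the substituted carbon at unsubstituted carbon path, 9.2 kcal/mol, and that on the substituted carbon at substituted carbon path, 8.3 kcal/mol, are about the same. Set side by side, the barrier in electronic energy above the separated molecules at ωB97M-V/def2-TZVP//B3LYP-D3(BJ)/def2-SVP in the gas phase of the substituted carbon at substituted carbon path and that of the substituted carbon at unsubstituted carbon path lie 0.9 kcal/mol apart, which counts as about the same. The substituted carbon at substituted carbon path and the substituted carbon at unsubstituted carbon path lie too close to name a winner.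

What do the two saddle points look like? By bond order is meant the Wiberg bond order in the IAO basis, by charge the IAO charge, at B3LYP-D3(BJ)/def2-SVP. C6-C7 has made 24% of its change in bond order at the transition state of the substituted carbon at unsubstituted carbon path, and C5-C1 has made 23% of its change in bond order. C6-C7 and C5-C1 are about equally far along at the transition state of the substituted carbon at unsubstituted carbon path. Turning to the other pairing, C6-C1 has made 23% of its change in bond order at the transition state of the substituted carbon at substituted carbon path, and C5-C7 has made 24% of its change in bond order. C5-C7 and C6-C1 are about equally far along at the transition state of the substituted carbon at substituted carbon path, and the transition state is early in both paths.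

Next come the charges on the alkene carbons. The first pairing has -0.32 e on C7 at the transition state of the substituted carbon at unsubstituted carbon path and -0.01 e on C1. The second pairing has -0.34 e on C7 at the transition state of the substituted carbon at substituted carbon path and 0.02 e on C1. For the two carbons of the other partner, the two paths are about the same in the charge on C6 and the charge on C5, all at the transition state.

As for the products, the reaction energy in electronic energy between the separate, relaxed molecules of the two sides at ωB97M-V/def2-TZVP//B3LYP-D3(BJ)/def2-SVP in the gas phase on the substituted carbon at unsubstituted carbon path, -76.7 kcal/mol, and that on the substituted carbon at substituted carbon path, -76.4 kcal/mol, are about the same. Counted on the geometry's own energies, the barrier in electronic energy above the separated molecules at B3LYP-D3(BJ)/def2-SVP in the gas phase on the substituted carbon at unsubstituted carbon path, 6.1 kcal/mol, and that on the substituted carbon at substituted carbon path, 5.3 kcal/mol, are about the same.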